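Let us begin with what the forecaster could see and what it could not. It had the structures, the bonds that change, the level and the medium in front of it, and it had no number from the calculation. We write on the board what it saw: `c1ccc([C:9]([CH:1]=[C:2]=[O:5])=[O:10])cc1.C[C:8](C(F)(F)F)=[O:6]>>C[C@@:8]1(C(F)(F)F)[O:10][C:9](c2ccccc2)=[CH:1][C:2](=[O:5])[O:6]1`.

The step drawn here, read from left to right, is a [4+2] cycloaddition of an alpha-oxoketene with a carbonyl compound to a 1,3-dioxin-4-one.

Partner A is `[O:5]=[C:2]=[CH:1][C:9](=[O:10])c1ccccc1`, which bears C1, C2, O5, C9 and O10, and partner B is `C[C:8](=[O:6])C(F)(F)F`, which bears O6 and C8.

Let us read the drawing slowly. Two new bonds form, O10-C8 and C2-O6. C2 is the central carbon of the ketene, bonded to C1 and O5, and the phenyl group stands on C9. The product is a ring of six atoms, with a methyl group and a trifluoromethyl group on one ring carbon.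

The forecaster reasoned that C2 would be strongly electrophilic. It expected the approach of O6 to C2 to be the first and dominant event. The forecaster thought that the trifluoromethyl group would make O6 a weaker nucleophile. It also expected the same group to make C8 a strong electrophile, so that O10-C8 should come easily once C2-O6 was well on its way. The forecaster inferred a saddle point with C2-O6 already short and O10-C8 still long and weakly engaged. The forecaster judged that the average over the two bonds would place the transition state at the centre of the path. The forecaster thought that the reactive ketene would pull the barrier down, and it reasoned that the weakened oxygen and the loss of entropy would push the barrier up.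

Now we go to the saddle point itself. The calculation locates it with a single imaginary frequency of 195i cm-1, and the path runs in one stage. At O10 the optimised structure has O10-C8 measuring 2.05 Å at the transition state. The forecast of 2.35 Å for O10-C8 came out 0.30 Å too long. Across the ring, at C2, we find C2-O6 measuring 2.06 Å. The forecast of 1.80 Å for C2-O6 came out 0.26 Å too short. For scale, the path closes with O10-C8 measuring 1.42 Å at the product end of the path and C2-O6 measuring 1.39 Å.

We turn from lengths to electrons. The bond orders are of Wiberg's kind, in the IAO basis and the charges are IAO charges, at B3LYP-D3(BJ)/def2-SVP. The two new bonds show O10-C8 with a bond order of 0.24 at the transition state and C2-O6 with a bond order of 0.22. O10-C8 and C2-O6 are about equally far along at the transition state, and the computed structure has a synchronicity of 0.95 at the transition state. Over the whole path, along the path O10-C8 and C2-O6 change together. Turning to the motion across the pass, O10-C8 makes up 34% of the stretching of the two forming bonds in the imaginary mode, and C2-O6 makes up 66% of the stretching of the two forming bonds in the imaginary mode. Back on the bond orders, O10-C8 stands at 24% of its change in bond order at the transition state, and C2-O6 stands at 22% of its change in bond order. On average the two forming bonds stand at 23% of their change in bond order. The blind forecast that the transition state would be central does not hold: the saddle point is early.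

The rest of the drawing deserves a look as well. The product has C9-C1 as a double bond, and it has O10-C9, C1-C2 and C8-O6 as single bonds. Within partner A, the saddle point carries C9-C1 with a bond order of 1.23 at the transition state, O10-C9 with a bond order of 1.54 and C1-C2 with a bond order of 1.43. Next on the board come C8-O6 with a bond order of 1.62 and O5-C2 with a bond order of 2.08.

What about the charges on the two atoms of the second new bond? O6 carries -0.38 e on O6 at the reactant end of the path and -0.43 e on O6 at the transition state. C2 carries 0.52 e on C2 at the reactant end of the path and 0.51 e on C2 at the transition state. Between the partners, partner A has given up 0.03 e of charge at the transition state, and partner B has taken up 0.03 e of charge at the transition state.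

That leaves the energies. What follows is electronic energy at PBE0-D3(BJ)/def2-TZVP on geometries from B3LYP-D3(BJ)/def2-SVP in the gas phase wherever nothing else is named, with each barrier counted from the complex of the two partners. Bending the ketene partner takes 12.2 kcal/mol of electronic energy to distort partner A into its transition-state shape at B3LYP-D3(BJ)/def2-SVP in the gas phase. The other molecule needs 5.5 kcal/mol of electronic energy to distort partner B into its transition-state shape at B3LYP-D3(BJ)/def2-SVP in the gas phase. Against these two costs the calculation sets an electronic interaction energy of -22.2 kcal/mol between the two distorted partners at the transition state at B3LYP-D3(BJ)/def2-SVP in the gas phase. The step as a whole comes with a -27.6 kcal/mol reaction energy in electronic energy between the minima at the two ends of the path at PBE0-D3(BJ)/def2-TZVP//B3LYP-D3(BJ)/def2-SVP in the gas phase.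

How high is the pass, then? The calculation arrives at a barrier of 6.2 kcal/mol in electronic energy above the complex of the two partners at PBE0-D3(BJ)/def2-TZVP//B3LYP-D3(BJ)/def2-SVP in the gas phase. The blind forecast of 17.0 kcal/mol for the barrier in electronic energy above the complex of the two partners at PBE0-D3(BJ)/def2-TZVP//B3LYP-D3(BJ)/def2-SVP in the gas phase came out 10.8 kcal/mol too high.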